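The reacting atoms carry a chlorine atom, a para-acetylphenyl group and two carbonyl oxygens: `CC(=O)c1ccc([C:6]2=[C:2](Cl)[C:7](=[O:4])[C:8](=[O:10])[O:9]2)cc1>>CC(=O)c1ccc([C:6]([C:2](Cl)=[C:7]=[O:4])=[O:9])cc1.[C-:8]#[O+:10]`. The step drawn here, read from left to right, is a loss of carbon monoxide from a furan-2,3-dione to an alpha-oxoketene.

What is the starting molecule? It is `CC(=O)c1ccc([C:6]2=[C:2](Cl)[C:7](=[O:4])[C:8](=[O:10])[O:9]2)cc1`, with a five-membered ring of four carbons and one oxygen. Around the ring run C6, C2, C7, C8 and O9, and O9 is bonded to C6 as well as to C8. C6 and C2 share the carbon-carbon double bond of the ring. C6 bears the benzene ring, whose acetyl group stands para to it. C2 bears the chlorine. C7 is a ketone carbon with O4, and C8 is a carbonyl carbon with O10, so the two carbonyl groups are neighbours in the ring.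

Which bonds break? There are two, and both end at C8: O9-C8 breaks and C8-C7 breaks. C8 departs with O10 as `[C-:8]#[O+:10]`, and C8-O10 rises to a triple bond.

What do the other ring atoms become? They form `CC(=O)c1ccc([C:6](=[O:9])[C:2](Cl)=[C:7]=[O:4])cc1`, an open chain. O9 stays on C6, and O9-C6 rises to a double bond. C6 is now a ketone carbon that still bears the benzene ring. C2-C6 drops to a single bond, and C7-C2 rises to a double bond. C7-O4 is drawn as a double bond on both sides of the arrow, and C7 now bears two double bonds. The chlorine stays on C2, and the acetyl group is drawn unchanged.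

Gas phase, electronic energies, barriers from the reactant at its lowest located minimum; the geometries come from B3LYP-D3(BJ)/def2-SVP. -1.8 kcal/mol: by so much this step's barrier moves from M06-2X/def2-TZVP, 34.4 kcal/mol, to ωB97M-V/def2-TZVP, 32.6 kcal/mol. The class's own record, 219 steps computed alike: a median move of -1.0 kcal/mol, eight of ten from -1.5 kcal/mol to -0.4 kcal/mol: this step lies under the lower end of that span. A next step of this class computed alike: its barrier at M06-2X/def2-TZVP plus the class's median, give or take 0.6 kcal/mol, is what to expect at ωB97M-V/def2-TZVP: it held in eight of ten or more of these steps. For this step the sum did not come within the allowance: 33.4 kcal/mol, 0.8 kcal/mol from its barrier at ωB97M-V/def2-TZVP.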